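`O=[S:1]1(=O)[CH2:5][CH:2]=[CH:8][C@H:9]1c1ccc(Br)cc1>>O=[S:1]=O.Brc1ccc(/[CH:9]=[CH:8]/[CH:2]=[CH2:5])cc1`

`O=[S:1]1(=O)[CH2:5][CH:2]=[CH:8][C@H:9]1Cl>>O=[S:1]=O.Cl/[CH:9]=[CH:8]/[CH:2]=[CH2:5]`

Taken from left to right as drawn, the one reaction is a cheletropic loss of sulfur dioxide from a 3-sulfolene to a diene and so is the other.

The single change between the two structures is the group on C9: the 4-bromophenyl member carries a 4-bromophenyl ring there, the chloro member a chlorine atom. On the left-hand side of each reaction stands one molecule, a five-membered ring made of S1, C5, C2, C8 and C9, with two oxygens on S1 and a double bond between C2 and C8. On the right-hand side stand two molecules: sulfur dioxide and an open chain of four carbons, C5, C2, C8 and C9. The bond changes are the same in both reactions. Two bonds break, C5-S1 and C9-S1, so the ring is gone. C5-C2 rises to a double bond, C8-C9 rises to a double bond, and C2-C8 drops to a single bond. C9 is one of the atoms whose bonds change, and the changed group sits directly on it on both sides: on the left on the ring carbon bonded to S1, on the right at one end of the chain. In the 4-bromophenyl member the bromine stands away from the atoms whose bonds change, at the ring position opposite the carbon joined to C9.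

Two reaction energies within 1.0 kcal/mol of each other are too close to call; otherwise the more negative one is named as the lower; right-hand side less left-hand side, taken between the separate, relaxed molecules of the two sides: that is either member's reaction energy; the same structures, optimised at B3LYP-D3(BJ)/def2-SVP, are used for both kinds of energy, and the harmonic frequencies come from that level; the reaction energies compared come from the single level B3LYP-D3(BJ)/def2-SVP, for the gas phase; free energy is meant at 298.15 K, with each molecule as an ideal gas at 1 atm; two product molecules have more free motion than the one reactant had, and only the free energy counts that gain of entropy.

The 4-bromophenyl member's reaction energy in electronic energy amounts to 3.4 kcal/mol, the chloro member's to 1.9 kcal/mol; the difference comes to 1.5 kcal/mol, and the lower value belongs to the chloro member.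

In free energy, -13.0 kcal/mol is computed as the reaction energy of the 4-bromophenyl member, -14.6 kcal/mol as that of the chloro member; the two differ by 1.6 kcal/mol, with the chloro member the lower.

Run the chloro member's reaction forwards and the 4-bromophenyl member's backwards, on paper: the energy of that exchange is the chloro member's reaction energy less the 4-bromophenyl member's.

From electronic energy to free energy, -16.4 kcal/mol is the shift of the 4-bromophenyl member's reaction energy and -16.5 kcal/mol that of the chloro member's; the difference between the two changes by 0.1 kcal/mol, from -1.5 kcal/mol to -1.6 kcal/mol.

Within the class (365 counted pairs from 285 reactions), signs aside, the median is 16.4 kcal/mol for a reaction energy's shift and 0.4 kcal/mol for a difference's change, and 0.8 kcal/mol bounds the change in eight pairs out of ten; ranking is possible in electronic energy for 269 pairs: in free energy the ranking comes out the same in 248, opposite in none, too close to call in 21; that count includes this pair.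

Looking ahead to the next pair of this class, take the difference in free energy to be its value in electronic energy: within 0.8 kcal/mol of that value eight times out of ten; the lower member stays the lower in 248 of 269 pairs that can be ranked; the 0.4 kcal/mol of a difference compares with 16.4 kcal/mol for a reaction energy on its own: at least double; whether the harmonic treatment is right in itself, these counts do not say.

Carried over unchanged, this pair's difference would be off by 0.1 kcal/mol, within the 0.8 kcal/mol allowed; the chloro member stays the lower member, in electronic energy and in free energy.

How often such an estimate holds was counted on some computed cases of the class; for further cases it may hold less often.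

B3LYP-D3(BJ)/def2-SVP puts the electronic reaction energies too low: on the same geometries ωB97M-V/def2-TZVP gives +13.6 kcal/mol for the 4-bromophenyl member and +11.8 kcal/mol for the chloro member.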